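A forecaster working from the structures alone could see the two molecules, the bonds that change, the level and the medium; every number of the calculation lay out of its sight. The reaction is drawn as `N#C[c:1]1[cH:2][cH:7]o[cH:8]1.O=C/[CH:4]=[CH:9]/c1ccco1>>N#C[C:1]1=[CH:2][C@H:7]2O[C@@H:8]1[C@@H:9](c1ccco1)[C@@H:4]2C=O`. The step drawn here, read from left to right, is a Diels-Alder reaction. Partner A is `N#C[c:1]1[cH:2][cH:7]o[cH:8]1`, which bears C1, C2, C7 and C8, and partner B is `O=C/[CH:4]=[CH:9]/c1ccco1`, which bears C4 and C9.

In the drawing, C7 and C8 are the two carbons bonded to the ring oxygen of partner A, C1 carries the cyano group and C2 carries a hydrogen. In partner B, C4 carries the formyl group and C9 carries the furyl ring. Two bonds form, C7-C4 and C8-C9, and they close a six-membered ring of carbon atoms, with the ring oxygen bridging C7 and C8. In the same step C2-C1 rises to a double bond, while C7-C2, C1-C8 and C4-C9 each drop to a single bond.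

The forecaster reasoned that the furan ring of partner A would be a reluctant four-atom component. It also expected a poor electronic match. The cyano group would draw density from one partner, and the formyl group would draw density from the other. The forecaster thought that the frontier orbital gap would be wide. The furyl group on C9 should give some density back to the alkene and help a little. The forecaster concluded that the barrier would stand well above a typical one.

For the forming bonds, the forecaster expected C8-C9 to be the longer one. It reasoned that this bond would be electronically reluctant, with the furyl group on C9 and with C8 next to the cyano-bearing carbon. It expected C4, beside the carbonyl, to pair more readily with C7. The forecaster reasoned that both bonds would still be far from their final lengths and that the transition state would be central.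

The calculation comes next. Energies are given in electronic energy at ωB97M-V/def2-TZVP//B3LYP-D3(BJ)/def2-SVP in the gas phase and a barrier is counted from the separated molecules, unless something else is named. With the saddle point and the minima on both sides kept as optimised at B3LYP-D3(BJ)/def2-SVP, the barrier in electronic energy above the separated molecules in the gas phase comes to 19.9 kcal/mol at B3LYP-D3(BJ)/def2-SVP, 30.9 kcal/mol at B3LYP/6-31G(d), 15.9 kcal/mol at PBE0-D3(BJ)/def2-SVP, 19.8 kcal/mol at PBE0-D3(BJ)/def2-TZVP and 22.1 kcal/mol at ωB97M-V/def2-TZVP. The blind forecast of 24.5 kcal/mol for the barrier in electronic energy above the separated molecules at ωB97M-V/def2-TZVP//B3LYP-D3(BJ)/def2-SVP in the gas phase was 2.4 kcal/mol too high. Split into its parts at the saddle point, the 23.6 kcal/mol of electronic energy to distort partner A, the 18.4 kcal/mol of electronic energy to distort partner B and the electronic interaction energy of -22.1 kcal/mol between them add up to the barrier of 19.9 kcal/mol in electronic energy above the separated molecules at B3LYP-D3(BJ)/def2-SVP in the gas phase. For the overall step the calculation has a reaction energy that comes to -7.9 kcal/mol between the separate, relaxed molecules of the two sides, in electronic energy at ωB97M-V/def2-TZVP//B3LYP-D3(BJ)/def2-SVP in the gas phase.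

The optimised saddle point has a single imaginary frequency of 485i cm-1. The question of geometry begins with the bond from C7 to C4, and the structure has C7-C4 at 2.31 Å at the transition state. The forecast of 2.15 Å for C7-C4 was 0.16 Å too short. The second forming bond stands at C8-C9 at 1.92 Å. The forecast of 2.36 Å for C8-C9 was 0.44 Å too long. For scale, the path ends with C7-C4 at 1.58 Å at the product end of the path and C8-C9 at 1.58 Å.

The bond orders are of Wiberg's kind, in the IAO basis and the charges are IAO charges, at B3LYP-D3(BJ)/def2-SVP. The remaining question is how far each bond has come at the saddle point. Within the ring of partner A the structure carries a C2-C1 bond order of 1.49 at the transition state, a C7-C2 bond order of 1.30 and a C1-C8 bond order of 1.15. The alkene of partner B shows a C4-C9 bond order of 1.29. C7-C4 has made 36% of its change in bond order, and C8-C9 has made 59% of its change in bond order. The two forming bonds have made 47% of their change in bond order on average. The blind forecast that the transition state would be central holds: the transition state is central.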